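I start with what the forecaster could see. It had the structures, the bonds that change, the level and the medium. It could not see a single number of the calculation. I take the same place and draw the step.

Here it is: `CCC/[C:4](C)=[S+:8]/[O-:6].c1cncc([C:7]#[CH:5])c1>>CCC[C@@:4]1(C)[S:8][O:6][C:7](c2cccnc2)=[CH:5]1`.

As drawn, from left to right, this step is a 1,3-dipolar cycloaddition of a sulfine (a thiocarbonyl oxide) to an alkyne.

Partner A is `CCC/[C:4](C)=[S+:8]/[O-:6]`, which bears C4, O6 and S8, and partner B is `[CH:5]#[C:7]c1cccnc1`, which bears C5 and C7.

I read the drawing before anything else. C4 carries a propyl and a methyl group and is double-bonded to S8. S8 carries O6. C5 and C7 are joined by a triple bond. C5 is the alkyne end with the hydrogen, and C7 carries the pyridine ring. The two new bonds are C4-C5 and O6-C7. The product ring holds five atoms: C4, S8, O6, C7 and C5. In that ring C5 and C7 share a double bond, and C4 has four single bonds. That settles the drawing.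

Now the forecaster's reasoning, as I follow it. The forecaster reasoned that the propyl and methyl groups on C4 would hinder the approach of C5, and that this bond should lag. The forecaster judged O6 to be the small and negatively polarised end of the dipole. It reasoned, probably mistakenly, that the pyridyl ring would make C7 the more electrophilic alkyne carbon, though such a ring usually gives that role to the far carbon, C5. It expected the oxygen-carbon bond to run ahead, with the O6-C7 distance clearly shorter than the C4-C5 distance.

I turn to its barrier. The forecaster thought a sulfine would be only a moderately reactive dipole, and that an alkyne would be a stiff partner. It expected C4 to add a further penalty. It expected the pyridyl group and the supposed polarity match to pull the barrier down somewhat. The forecaster judged these pulls against one another and guessed a single figure.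

Last, the forecaster pictured the alkyne bending and C4 pyramidalising with both new bonds still beyond bonding length. It expected a transition state near the middle of the path, neither early nor late.

I go to the calculation now, one item at a time. The saddle point comes with a single imaginary frequency of 395i cm-1. Along the path the bonds change in one stage.

I begin with the carbon-carbon contact. The optimised structure has C4-C5 measuring 2.07 Å at the transition state. The forecast of 2.35 Å for C4-C5 was 0.28 Å too long.

Now the oxygen-carbon contact. Here I find O6-C7 measuring 2.42 Å. The forecast of 2.05 Å for O6-C7 was 0.37 Å too short.

The finished ring has C4-C5 measuring 1.51 Å at the product end of the path and O6-C7 measuring 1.36 Å.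

Distances alone do not place the saddle on the path, and I want bond orders next. The bond orders are of Wiberg's kind, in the IAO basis and the charges are IAO charges, at B3LYP-D3(BJ)/def2-SVP. The new bonds carry a bond order of 0.43 for C4-C5 at the transition state and a bond order of 0.20 for O6-C7. Around the ring I also find a bond order of 1.23 for C4-S8, a bond order of 2.41 for C5-C7 and a bond order of 1.18 for S8-O6. C4-C5 stands at 42% of its change in bond order. O6-C7 stands at 19% of its change in bond order. The two forming bonds have made 31% of their change in bond order on average. The blind forecast that the transition state would be central does not hold: this is an early transition state.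

I look at the motion across the saddle. Of the stretching of the two forming bonds in the imaginary mode, C4-C5 makes up 75%. The two partners at that point carry a net charge of -0.02 e on partner A at the transition state and a net charge of 0.02 e on partner B at the transition state.

Now I need energies. Unless something else is named, an energy here is an electronic energy at ωB97M-V/def2-TZVP on geometries from B3LYP-D3(BJ)/def2-SVP in the gas phase, and a barrier is counted from the separated molecules. For partner A the calculation places the HOMO of partner A at -6.4 eV at B3LYP-D3(BJ)/def2-SVP and the LUMO of partner A at -1.7 eV at B3LYP-D3(BJ)/def2-SVP. For partner B it places the HOMO of partner B at -6.9 eV at B3LYP-D3(BJ)/def2-SVP and the LUMO of partner B at -1.5 eV at B3LYP-D3(BJ)/def2-SVP. The gap from the HOMO of partner B to the LUMO of partner A at B3LYP-D3(BJ)/def2-SVP, 5.2 eV, is larger than the gap from the HOMO of partner A to the LUMO of partner B at B3LYP-D3(BJ)/def2-SVP, 4.9 eV.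

Next I take the whole step, from one side of the arrow to the other. It comes with a reaction energy of -48.8 kcal/mol in electronic energy between the separate, relaxed molecules of the two sides at ωB97M-V/def2-TZVP//B3LYP-D3(BJ)/def2-SVP in the gas phase.

Then the cost of reaching the saddle, one partner at a time. Partner A asks for 16.3 kcal/mol of electronic energy to distort partner A into its transition-state shape at B3LYP-D3(BJ)/def2-SVP in the gas phase. Partner B asks for 9.1 kcal/mol of electronic energy to distort partner B into its transition-state shape at B3LYP-D3(BJ)/def2-SVP in the gas phase. Once distorted, the two meet with an electronic interaction energy of -12.1 kcal/mol between the two distorted partners at the transition state at B3LYP-D3(BJ)/def2-SVP in the gas phase. The 16.3 kcal/mol of electronic energy to distort partner A, the 9.1 kcal/mol of electronic energy to distort partner B and the electronic interaction energy of -12.1 kcal/mol between them add up to the barrier of 13.3 kcal/mol in electronic energy above the separated molecules at B3LYP-D3(BJ)/def2-SVP in the gas phase.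

One item remains, the climb itself. The calculation arrives at a barrier in electronic energy above the separated molecules at ωB97M-V/def2-TZVP//B3LYP-D3(BJ)/def2-SVP in the gas phase that comes to 24.1 kcal/mol. The blind forecast of 25.0 kcal/mol for the barrier in electronic energy above the separated molecules at ωB97M-V/def2-TZVP//B3LYP-D3(BJ)/def2-SVP in the gas phase was 0.9 kcal/mol too high, which counts as a hit.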